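The bonds to be broken in `CO[C:11]1=[CH:9][C@H:8]2[O:3][C:2](=O)[C@@H:6]1[C:5](OC)=[C:7]2C>>CO[c:11]1[cH:9][cH:8][c:7](C)[c:5](OC)[cH:6]1.O=[C:2]=[O:3]` are C6-C2 and C8-O3, and the bonds to be made are new double-bond links between atoms already joined: C6-C11, C6-C5, C9-C8 and C8-C7 in the carbon ring, and O3-C2 in the departing fragment. The step drawn here, read from left to right, is a retro-Diels-Alder loss of carbon dioxide from the bicyclic adduct of a 2-pyrone and an alkyne.

The reactant `CO[C:11]1=[CH:9][C@H:8]2[O:3][C:2](=O)[C@@H:6]1[C:5](OC)=[C:7]2C` is a bicycle with C6 and C8 as its bridgeheads. Three bridges of two atoms each connect these carbons: one runs through C11 and C9, another through C5 and C7, and a third through C2 and O3. Any two of the bridges, with the bridgeheads, make a six-membered ring. The two carbon bridges each hold a double bond, C11-C9 and C5-C7. The third bridge is a cyclic ester: C2 carries a carbonyl oxygen and is bonded to C6, while O3 links C2 to C8.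

The reacting atoms carry the following groups. C6 bears a hydrogen and stands between C11 and C5, and each of these two neighbours bears a methoxy group. C8 also bears a hydrogen; its neighbours are C9, which bears a hydrogen, and C7, which bears a methyl group. C6 and C8 are the stereocentres of the reactant.

With C6-C2 and C8-O3 broken, C2 and O3 depart with the carbonyl oxygen as carbon dioxide, `O=[C:2]=[O:3]`, and O3-C2 rises to a double bond. The six carbons left behind form the benzene ring of `CO[c:11]1[cH:9][cH:8][c:7](C)[c:5](OC)[cH:6]1`: C6-C11, C6-C5, C9-C8 and C8-C7 gain double-bond character, and C11-C9 and C5-C7 end as bonds of that ring. In this product C6, C8 and C9 each bear a hydrogen, C7 bears the methyl group, and C11 and C5 bear the methoxy groups, with C6 between them. The stereocentres are gone. One molecule has become two, and the ten carbon atoms of the reactant divide into nine in the ring compound and one in carbon dioxide.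

Counted from the minimum at the reactant end of the path, the energies are electronic, at B3LYP-D3(BJ)/def2-SVP in the gas phase; how far a bond has come is measured by the share made of its change in Wiberg bond order from end to end of the path. This step's barrier is 9.6 kcal/mol and its reaction energy -52.4 kcal/mol. The saddle point in numbers: C6-C2 1.66 Å (bond order 0.75) and C8-O3 1.92 Å (bond order 0.46). 32%: so far, on the mean, the two breaking bonds have come at the saddle point; over 372 steps of the class, computed alike, the median is 39%, and the middle eight tenths run from 36% to 41%: this step lies under the lower end of that span. Cut in two at their median reaction energy, -53.4 kcal/mol, these steps stand so: the more downhill half has its saddle points at a median of 39%, the other half at 39%: within a point of each other: in this class the two halves do not part; this step is of the less downhill half. Three classes, computed alike and ordered by their median reaction energies, each with that median and, behind it, the median of how far the bonds have come at its saddle points: this step's own class, 372 steps: -53.4 kcal/mol, 39%; 2,211 steps of the kind a Claisen-type [3,3]-sigmatropic rearrangement of an allyl vinyl or allyl aryl ether, sulfide or amine: -16.3 kcal/mol, 44%; 72 steps of the kind a [3,3]-sigmatropic shift of an allylic azide (Winstein rearrangement): +3.5 kcal/mol, 52%. In 0 of every 100 steps of this step's class the bond that stands in C6-C2's place is further along at the saddle point than the one in C8-O3's, in 83 the other way round; in 17 the two are level or no call can be made; in this step C8-O3 is the further along. Within 3 points of the median of this step's class: there lie eight of ten or more of its steps, and so much a next step of the class has to allow for.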